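In the step `Brc1ccc([C:5]2([C:6](=[O:2])[N-:3][Cl:8])CCC2)cc1>>Brc1ccc([C:5]2([N:3]=[C:6]=[O:2])CCC2)cc1.[Cl-:8]`, which bond moves first, and does any bond wait for another?

As drawn, from left to right, this step is a Hofmann rearrangement of an N-haloamide anion to an isocyanate and a halide ion.

Read the left side with me. C5 is a member of a four-membered carbon ring, and it also carries the benzene ring with the bromine on it. Its remaining bond runs to the carbonyl carbon C6, which holds O2 and N3. N3 bears the formal negative charge and the chlorine Cl8. Now the right side: N3 sits on C5, C6 is bound only to N3 and O2, and chloride stands alone. What has to happen, then? C5-N3 forms, C5-C6 breaks, N3-Cl8 breaks, and C6-N3 rises to a double bond.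

Here is what you have to ask. Does Cl8 leave alone, with an intermediate waiting for C5 to move, or does C5 travel while Cl8 departs? Is there a stop on the way? In the calculation, the path runs in one stage.

So look at the geometry. The optimised reactant has N3-Cl8 at 1.82 Å at the reactant end of the path and C5-C6 at 1.56 Å. The saddle point, with a single imaginary frequency of 422i cm-1, has 2.20 Å for C5-N3 and 1.78 Å for C5-C6 and 2.38 Å for N3-Cl8 at the transition state. The product has C5-N3 at 1.45 Å at the product end of the path.

A word on terms: the bond orders are of Wiberg's kind, in the IAO basis and the charges are IAO charges, at B3LYP-D3(BJ)/ma-def2-SVP (with p functions on hydrogen). How far has each bond come? N3-Cl8 has made 62% of its change in bond order at the transition state, C5-C6 has made 40% of its change in bond order and C5-N3 has made 20% of its change in bond order. That brings you back to the opening question: along the path C5-N3 lags behind N3-Cl8, and along the path C5-C6 changes before C5-N3. Where does this structure stand between the two ends? The saddle point is central.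

Which atom takes up the negative charge on the way? Compare Cl8 with a charge of -0.14 e at the reactant end of the path with Cl8 with a charge of -0.68 e at the transition state.

Now, how high is the pass? Unless something else is named, an energy here is an electronic energy at ωB97M-V/def2-TZVP on geometries from B3LYP-D3(BJ)/ma-def2-SVP (with p functions on hydrogen) in a conductor-like polarizable continuum model of water and a barrier is counted from the minimum at the reactant end of the path; the geometries were optimised in that medium too. The climb comes out as a 21.5 kcal/mol barrier above the minimum at the reactant end of the path, in electronic energy at ωB97M-V/def2-TZVP//B3LYP-D3(BJ)/ma-def2-SVP (with p functions on hydrogen) in a conductor-like polarizable continuum model of water. And where does the step end? The path closes with a reaction energy that comes to -38.6 kcal/mol between the minima at the two ends of the path, in electronic energy at ωB97M-V/def2-TZVP//B3LYP-D3(BJ)/ma-def2-SVP (with p functions on hydrogen) in a conductor-like polarizable continuum model of water.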